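Look at the groups around the reacting atoms in this step: `C=[C:1](C)[C@@H:4](O)[C:5](N)=[O:8]>>C=[C:1](C)[O:8]/[C:5](N)=[CH:4]/O`. What is called its class here: steps of two public data sets, computed anew, whose bonds form, break and change in order between the same elements and in the same pattern as this one's.

What sits on C1? You find a methyl group and a methylene end joined to it by a double bond, and its third neighbour is C4. And on C4? It carries a hydroxyl group and one hydrogen, with C1 on one side and C5 on the other, so C4 is the stereocentre of the reactant as drawn. Now go to C5. It bears an amino group and a double bond to O8, so you are looking at a primary amide, and C4 is the carbon next to its carbonyl group. O8 has no neighbour apart from C5, which leaves C1 and O8 unconnected in the reactant: C4 and C5 stand between them.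

Which bonds change when you read the two sides label by label? C1-O8 forms. C4-C1 breaks. C4-C5 rises to a double bond. C5-O8 drops to a single bond. The methyl group and the methylene end stay on C1, the hydroxyl group and the hydrogen stay on C4, and the amino group stays on C5. Where do the reacting atoms stand at the saddle point? There C1, C4, C5 and O8 form a ring of four atoms. And what is new in the product? O8 now bridges C1 and C5, and C4 is an alkene carbon bearing its hydroxyl group.

On geometries from B3LYP-D3(BJ)/def2-SVP throughout: electronic energies in the gas phase, with barriers from the minimum at the reactant end of the path. 88.4 kcal/mol at M06-2X/def2-TZVP, 87.2 kcal/mol at ωB97M-V/def2-TZVP: this step's barrier moves by -1.2 kcal/mol between the two. Its class, 241 steps computed alike, has a median of -0.4 kcal/mol for that change, with eight of ten from -1.3 kcal/mol to +0.7 kcal/mol: this step lies inside that span. Between M06-2X/def2-TZVP and ωB97M-V/def2-TZVP the class's median move is small, -0.4 kcal/mol: on a next step of this class computed alike it is the allowance that counts: 1.1 kcal/mol around the barrier at M06-2X/def2-TZVP with the median added, as in eight of ten or more of these steps. For this step too the sum came within the allowance: 88.0 kcal/mol, 0.8 kcal/mol from its barrier at ωB97M-V/def2-TZVP; with nothing added the two barriers lie 1.2 kcal/mol apart; this step is itself among the 241 steps counted.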